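`[CoH:1]<-1(<-[P:2](c2ccccc2)(C)C)(<-[C-]#[O+])(<-[C-]#[O+])<-[CH:5](Cn2c(=O)n3c(cn2)cnc3)=[CH2:3]1`

The organic partner is an allyl group on a ring nitrogen of a fused heterocycle, in which a six-membered triazinone ring shares an edge with a five-membered imidazole ring, and its alkene, C3 and C5, sits side-on on Co1. C5 carries the methylene link to the heterocycle, C3 is the terminal carbon, and H1 is bonded to Co1.

`[CoH:1]<-1(<-[P:2](c2ccccc2)(C)C)(<-[C-]#[O+])(<-[C-]#[O+])<-[CH:5](Cn2c(=O)n3c(cn2)cnc3)=[CH2:3]1>>[Co:1](<-[C-]#[O+])(<-[C-]#[O+])([CH2:3][CH2:5]Cn1c(n2c(cnc2)cn1)=O)<-[P:2](C)(C)c1ccccc1`

In the starting complex Co1 bears dimethylphenylphosphine and two carbon monoxide ligands. What happens here is a hydride shift from cobalt to the inner carbon of a bound alkene. C5-H1 forms while Co1-H1 and Co1-C5 turn into an agostic contact. Both energies and geometries rest on a neural network potential named OrbMol v2; OrbMol v2 approximates ωB97M-V/def2-TZVPD, and a small network trained at this level on like steps corrected energies and geometries alike. The complex was taken as a singlet throughout.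

The forecaster was given the drawing, the kind of step, the method and a note on the starting form, but no number. The forecaster read the metal as a saturated centre, with H1 opposite P2 and the alkene lying in one plane with the carbonyl ligands, its carbon-carbon axis out of line with Co1-H1. It reasoned that the alkene had to turn and H1 had to bend toward C5, and that a saddle point combining this rotation with the hydrogen transfer would stand above that of a pre-aligned insertion. Even so, it judged the cobalt-hydrogen bond soft and hydridic, weakened further by electron density from the phosphine opposite, and it reasoned that the carbonyl ligands kept the metal electrophilic enough to polarise the alkene, which led it to a moderate barrier. It expected C5 to receive H1 while C3, the unhindered terminus, slid onto cobalt, and it gave the remote heterocycle only mild steric and inductive effects. The forecaster reasoned that the unsaturated alkyl product lost the donation of the alkene and gained only a cobalt-carbon bond, with an agostic contact from the side chain recovering part of that cost, and it judged the step slightly uphill. It also expected a rather late saddle point, because barrier and product seemed to lie close in energy, with H1 bridging yet still nearer cobalt.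

Barriers are counted from the starting form, in gas-phase electronic energy. The calculated step has an activation barrier of 8.9 kcal/mol. A single initial conformer stands behind the barrier. Counted from the start, the final form is 2.9 kcal/mol higher, leaving a return barrier of 6.0 kcal/mol. Zero-point energy is not part of the electronic energies, while a hydrogen moves in this step. The guess for the barrier, 12.0 kcal/mol, turned out 3.1 kcal/mol too high. On the end minus the start the forecaster gave 3.0 kcal/mol, which is 0.1 kcal/mol too high.

The geometry begins with the hydrogen in transit. C5-H1 moves from 1.62 Å in the transition structure to 1.16 Å at the end. The guess for C5-H1 at the transition state, 1.65 Å, ended up 0.03 Å too long. At the start Co1-H1 is 1.46 Å, at the transition state 1.49 Å, at the end 1.77 Å. For Co1-H1 in the transition state the guess was 1.52 Å, 0.03 Å too long. Co1-C5 reads 2.10 Å at the transition state, against 2.07 Å at the start and 2.23 Å at the end. The angle C3-Co1-H1 measures 87° at the saddle, and at the saddle point the angle Co1-H1-C5 comes to 85°. The alkene starts turned across the bond from Co1 to H1 and has not fully lined up at the transition state. At the start C5-C3 is 1.39 Å, at the transition state 1.41 Å, at the end 1.50 Å. Judged by Co1-H1, Co1-C5 and C5-C3, the saddle point comes earlier than the forecaster expected.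

In the final form C3 is the carbon bonded to Co1, and C5 carries the former H1 beside the methylene link to the heterocycle. Co1-C3 goes from 2.06 Å in the transition state to 1.96 Å at the end. The drawing omits it, but at the end H1 and C5 are still held by Co1, an agostic contact. Co1-P2 is 2.25 Å at the start, 2.17 Å at the saddle point and 2.17 Å at the end. On Co1, P2 starts opposite H1, and at the end it stands beside H1. Forms with the ligands rearranged were not computed, and no other reactive group of the molecule was tested. Which carbon ends on cobalt was set by the drawing and not found by the calculation.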